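A: Start with the drawn reactants, `CC(=O)OC[C:1]1=[CH:3][C@H:6](C)[S:8](=O)(=O)[CH2:7]1` and `C[C@@H:6]1[CH:3]=[C:1](c2ccc(Cl)cc2)[CH2:7][S:8]1(=O)=O`. Each is a five-membered ring containing a sulfur atom that carries two oxygens. S8 is bonded to C6, which bears a methyl group, and to the methylene carbon C7. The ring double bond joins C1 and C3.

B: And which bonds change?

A: C6-S8 and C7-S8 break, releasing sulfur dioxide. C6-C3 and C1-C7 rise to double bonds, and C3-C1 drops to a single bond.

B: Where do the two members differ?

A: Only in the group on C1, which is acetoxymethyl in one member and 4-chlorophenyl in the other. C1 has changing bonds to both C3 and C7, so the group sits directly on a reacting atom. The 4-chlorophenyl ring is bonded directly to C1, whereas the acetoxymethyl group reaches it through a methylene.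

B: What would one expect from the structures alone?

A: The forecaster reasoned that a group able to join the delocalization of the developing diene would stabilize the transition state relative to the reactant. It thought the flat 4-chlorophenyl ring would spread over that diene. The forecaster assumed the ester of the acetoxymethyl group would stay cut off from the diene by its methylene. The forecaster argued that the aryl group would stabilize the double bond of the reactant as well. The forecaster concluded that the 4-chlorophenyl member would have the lower barrier, and it guessed a gap between the two. What follows is electronic energy at ωB97M-V/def2-TZVP on geometries from B3LYP-D3(BJ)/def2-SVP in the gas phase wherever nothing else is named, with each barrier counted from the reactant at its lowest located minimum. On the direction of the effect: the blind forecast that the 4-chlorophenyl member would have the lower barrier does not hold: the barrier in electronic energy above the reactant at its lowest located minimum at ωB97M-V/def2-TZVP//B3LYP-D3(BJ)/def2-SVP in the gas phase for the 4-chlorophenyl member, 32.4 kcal/mol, is higher than that for the acetoxymethyl member, 30.7 kcal/mol. The blind forecast of 1.5 kcal/mol for the gap by which the 4-chlorophenyl member would lie below the other, both barriers taken in electronic energy above the reactant at its lowest located minimum at ωB97M-V/def2-TZVP//B3LYP-D3(BJ)/def2-SVP in the gas phase, came out 3.2 kcal/mol too large.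

B: What does the change on C1 do to the barrier, then?

A: The barrier in electronic energy above the reactant at its lowest located minimum at ωB97M-V/def2-TZVP//B3LYP-D3(BJ)/def2-SVP in the gas phase of the 4-chlorophenyl member lies 1.7 kcal/mol above that of the acetoxymethyl member.

B: Now the transition states. Which bond comes up next?

A: C7-S8, the breaking bond at the carbon next to C1. Bond orders are Wiberg bond orders in the IAO basis and charges are IAO charges, at B3LYP-D3(BJ)/def2-SVP. For the two breaking bonds of one member, the calculation has this: at the transition state of the 4-chlorophenyl member, C7-S8 is less advanced than C6-S8.

B: How evenly do the two bonds change in each member?

A: The synchronicity at the transition state of the acetoxymethyl member, 0.87, is larger than that at the transition state of the 4-chlorophenyl member, 0.74.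

B: And what of the shared measures, and of C7 itself?

A: The two members are about the same in the mean share of their change in bond order that the two breaking bonds have made, the charge on C6 and the charge on S8, all at the transition state. At C7, the charge on C7 at the transition state of the 4-chlorophenyl member, -0.37 e, is more negative than that at the transition state of the acetoxymethyl member, -0.34 e.

B: Where does each transition state sit along the path?

A: The transition state is central in both members.

B: And where does the step end?

A: The reaction energy in electronic energy between the separate, relaxed molecules of the two sides at ωB97M-V/def2-TZVP//B3LYP-D3(BJ)/def2-SVP in the gas phase for the acetoxymethyl member, 17.7 kcal/mol, and that for the 4-chlorophenyl member, 18.1 kcal/mol, are about the same.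

B: What do the barriers look like with the method that supplied the geometries?

A: There, the barrier in electronic energy above the reactant at its lowest located minimum at B3LYP-D3(BJ)/def2-SVP in the gas phase for the 4-chlorophenyl member, 19.3 kcal/mol, is higher than that for the acetoxymethyl member, 16.2 kcal/mol.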